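Student: Which bonds change when this chain with a chlorine and a methoxy group reacts, and what does its barrier come to?

Tutor: Start with the groups in the drawing, `CO/[CH:8]=[CH:5]/[CH:6]=[CH:9]\[CH:4]=[C:3](\Cl)[CH3:7]>>CO[CH2:8]/[CH:5]=[CH:6]\[CH:9]=[CH:4]/[C:3](Cl)=[CH2:7]`. A methoxy group sits on C8, and C8 bears one hydrogen in the reactant. At the other end of the chain, C3 carries a chlorine atom and the methyl carbon C7, and H7 is one of the three hydrogens on C7. Between these two ends stand C5, C6, C9 and C4, each with one hydrogen and no other substituent. Read in order, the carbon chain runs C7, C3, C4, C9, C6, C5, C8, which makes seven carbons, and the atoms that hold H7 on the two sides of the arrow, C7 and C8, are its two ends.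

The step drawn here, read from left to right, is a [1,7]-sigmatropic hydrogen shift.

One bond breaks and one forms: H7-C7 breaks, and H7-C8 forms. The reactant has three carbon-carbon double bonds, and each of them changes. C5-C8 drops to a single bond, C9-C6 drops to a single bond, and C3-C4 drops to a single bond. The bonds drawn single between them change the other way: C6-C5 rises to a double bond, C4-C9 rises to a double bond, and C7-C3 rises to a double bond. No bond to oxygen or to chlorine changes, and the hydrogens on C5, C6, C9 and C4 stay where they are drawn.

In the product `[CH2:7]=[C:3](Cl)/[CH:4]=[CH:9]\[CH:6]=[CH:5]/[CH2:8]OC`, C8 bears two hydrogens along with the methoxy group, and C7 is a terminal methylene carbon double-bonded to C3, which keeps its chlorine.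

In this class one molecule passes through the saddle point; level, geometries and harmonic frequencies: B3LYP-D3(BJ)/def2-SVP; an ideal gas, 298.15 K, 1 atm; barriers count from the reactant at its lowest located minimum. Added here are the changes in zero-point energy and thermal enthalpy and the entropy term, which is minus the temperature times the change in entropy. 29.4 kcal/mol in electronic energy, 27.8 kcal/mol in free energy: a correction of -1.6 kcal/mol. Over 333 counted reactions of the class: a median of -0.6 kcal/mol, -1.4 kcal/mol to 0.0 kcal/mol for four in five; here it lies under that range. What to try on a further reaction of the class: take off 0.6 kcal/mol, allow a margin of 0.8 kcal/mol; at least four cases in five stayed inside that. What the median correction gives here, 28.8 kcal/mol, misses the computed 27.8 kcal/mol by 1.0 kcal/mol: outside the margin.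

How often such an estimate holds was counted on some computed cases of the class; for further cases it may hold less often.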